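A methyl group stands on a reacting carbon in each molecule of `C[C:7]#[N+:4][CH2-:1].C[C:5](C1CC1)=[CH2:8]>>C[C:7]1=[N:4][CH2:1][CH2:8][C@:5]1(C)C1CC1`.

As drawn, from left to right, this step is a 1,3-dipolar cycloaddition of a nitrile ylide to an alkene.

C7 of the ylide is joined by a triple bond to N4, which bears the formal positive charge. N4 is also bonded to C1, a methylene end with the formal negative charge. In the alkene, C8 is a terminal methylene carbon, and its double-bond partner C5 carries a cyclopropyl group beside its methyl group. Two bonds form: C7-C5 and C1-C8. C5-C8 drops to a single bond. The carbon-nitrogen triple bond is drawn as a double bond in the product, and neither formal charge remains there. C7, N4, C1, C8 and C5 make up a ring of five atoms. C5 has four carbon neighbours in the product: C7, C8, the methyl carbon and a carbon of the cyclopropyl group. It is drawn as a stereocentre with one configuration.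

The zero of every barrier is the separated molecules; the level is B3LYP-D3(BJ)/def2-SVP throughout, and the kind of energy is electronic; no structure was relaxed in a solvent model: each such model acts on the gas-phase geometries as they are. This step has a barrier of 5.3 kcal/mol in the gas phase and one of 7.1 kcal/mol in a conductor-like polarizable continuum model of acetonitrile, and the shift is +1.8 kcal/mol. With 166 steps of this class counted, the median shift of the barrier is +1.8 kcal/mol; eight of ten lie between +0.8 kcal/mol and +2.7 kcal/mol; this step belongs to those counted and lies within that span. Should a further step of the class come up, add 1.8 kcal/mol to its barrier in the gas phase to estimate the one in the conductor-like model of acetonitrile, plus or minus 1.0 kcal/mol, the farthest that the span runs from its median; the margin is as wide as the shift scatters in the class and says nothing of a model's accuracy; the margin of this class is larger than half of its median shift (1.0 kcal/mol against 1.8 kcal/mol): in eight of ten counted steps the barrier shifts the same way, by +0.8 kcal/mol at one end and +2.7 kcal/mol at the other. For the step at hand, 5.3 kcal/mol plus 1.8 kcal/mol gives 7.1 kcal/mol, the very value computed in the conductor-like model of acetonitrile, to the tenth; with nothing added the gap would be 1.8 kcal/mol.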